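What happens, bond by bond, in the step `c1cc([C:2](c2ccoc2)=[O+:1][O-:7])co1.[NH3:3]>>c1cc([C:2](c2ccoc2)([O:1][OH:7])[NH2:3])co1`, and how high is its barrier?

Partner A is `[O-:7][O+:1]=[C:2](c1ccoc1)c1ccoc1`, which bears O1, C2 and O7, and partner B is `[NH3:3]`, which bears N3 and H3. Partner A has the HOMO of partner A at -5.9 eV at B3LYP-D3(BJ)/def2-SVP and the LUMO of partner A at -2.4 eV at B3LYP-D3(BJ)/def2-SVP. Partner B has the HOMO of partner B at -6.9 eV at B3LYP-D3(BJ)/def2-SVP and the LUMO of partner B at 1.4 eV at B3LYP-D3(BJ)/def2-SVP. Which pairing of a filled orbital with an empty one lies closer in energy? The gap from the HOMO of partner B to the LUMO of partner A at B3LYP-D3(BJ)/def2-SVP, 4.5 eV, is smaller than the gap from the HOMO of partner A to the LUMO of partner B at B3LYP-D3(BJ)/def2-SVP, 7.3 eV.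

Now the structures. Partner A bears two identical five-membered rings, each with one ring oxygen. Both rings are bonded to C2, which is doubly bonded to O1. O1 carries a formal positive charge, and its neighbour O7 a formal negative charge. On the product side, C2 bears N3 and O1, and O7 bears the former H3. Two bonds form, C2-N3 and O7-H3. N3-H3 breaks. C2-O1 drops to a single bond. The step drawn here, read from left to right, is an addition of an N-H bond across a carbonyl oxide.

Two questions are open: is the hydrogen transfer from nitrogen to oxygen part of the same event as the formation of C2-N3, and how long are these bonds at the saddle point? The optimised transition state has 1.96 Å for C2-N3 and 1.69 Å for O7-H3 and 1.07 Å for N3-H3 at the transition state. For comparison, the path ends with C2-N3 at 1.46 Å at the product end of the path and O7-H3 at 0.98 Å.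

By bond order is meant the Wiberg bond order in the IAO basis, by charge the IAO charge, at B3LYP-D3(BJ)/def2-SVP. How far has each bond come? C2-N3 has made 43% of its change in bond order at the transition state. Next, O7-H3 has made 17% of its change in bond order, and N3-H3 has made 18% of its change in bond order. On average the three forming and breaking bonds stand at 26% of their change in bond order, and the transition state is early. Along the path the bonds change in one stage, and along the path O7-H3 and N3-H3 change together.

Which partner gives electrons at this point? Partner B has given up 0.26 e of charge at the transition state, and partner A has taken up 0.26 e of charge at the transition state.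

What does this geometry cost? The setting, unless another is named: electronic energy, ωB97M-V/def2-TZVP//B3LYP-D3(BJ)/def2-SVP, the gas phase, with a barrier measured from the separated molecules. For the shape change of the heavier partner, the calculation assigns 19.1 kcal/mol of electronic energy to distort partner A into its transition-state shape at B3LYP-D3(BJ)/def2-SVP in the gas phase. The other side of the pair needs 3.3 kcal/mol of electronic energy to distort partner B into its transition-state shape at B3LYP-D3(BJ)/def2-SVP in the gas phase. Against these stands an electronic interaction energy of -21.1 kcal/mol between the two distorted partners at the transition state at B3LYP-D3(BJ)/def2-SVP in the gas phase.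

How high is the barrier? The calculation gives a 2.6 kcal/mol barrier in electronic energy above the separated molecules at ωB97M-V/def2-TZVP//B3LYP-D3(BJ)/def2-SVP in the gas phase. Where does the step end? It ends with a reaction energy of -37.5 kcal/mol in electronic energy between the separate, relaxed molecules of the two sides at ωB97M-V/def2-TZVP//B3LYP-D3(BJ)/def2-SVP in the gas phase.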